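The forecaster could see the structures and the bonds that change. It could see no number from the calculation. I take the same view and read the drawing. The step as drawn: `c1(c(c(ccc1/C=C1/C(=O)c2[c:5]([cH:2][c:4](OC)c(c2)O)C1)OC)OC)OC.F[C:7](F)F>>[C@@H:2]1([C:7](F)(F)F)[C:5]2C(C(/C(C2)=C/c2ccc(c(OC)c2OC)OC)=O)=CC(=[C:4]1OC)O`. The change drawn is an addition of a small carbon radical to a carbon of a six-membered aromatic ring.

I read the atoms one at a time. C7 is the carbon of the trifluoromethyl radical. C2 is a ring carbon that bears a hydrogen, and it stands between C4 and C5. C4 bears a methoxy group. The ring carbon next to C4 bears a hydroxyl group. C5 bears the methylene carbon of a five-membered ketone ring. The new bond is C2-C7. No bond is drawn as breaking. C2-C5 and C4-C2 drop to single bonds. In the product C2 bears the hydrogen and the trifluoromethyl group, and C5 is drawn as the radical carbon.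

Now the forecaster's reasoning. The forecaster reasoned that the radical is reactive and strongly electrophilic. It expected the attack to carry very little electronic cost. The forecaster thought that the methoxy and hydroxyl groups would suit the polar attack. It expected the ring ketone to withdraw some density. It reasoned that the unpaired electron could spread onto C4, onto C5 and into the conjugated enone, but the last part is mistaken: the electron spreads to the carbons ortho and para to C2, and the enone's carbonyl sits on a meta carbon. The forecaster judged that the product would be well stabilised. It expected a clearly exothermic step. The forecaster concluded that the free energy barrier should come mainly from joining two species into one. It inferred that the transition state should be early and that the forming C2-C7 bond should remain long.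

I turn to the calculation. The scale is gas-phase free energy (298 K, 1 atm, low modes treated after Grimme), from the isolated molecules. Behind both geometries and energies stands OrbMol v2, which is a neural network potential.

I take the energy of the whole step, and for it I have a reaction energy of -9.3 kcal/mol between the separated, relaxed molecules of both sides. How high does the barrier lie? The computation yields a barrier that comes to 14.2 kcal/mol. The blind guess of 9.5 kcal/mol for the barrier ended up 4.7 kcal/mol too low. The barrier rests on a single initial conformer.

Now I look at the ring bonds. The optimised structures give C2-C5 of length 1.39 Å at the start of the path and a C4-C2 distance of 1.38 Å at the path's start. Next come a C2-C5 distance of 1.42 Å in the transition structure and a C4-C2 distance of 1.41 Å in the transition state. Then come a C2-C5 distance of 1.50 Å at the path's end and a C4-C2 distance of 1.50 Å at the end of the path.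

That leaves the new bond. It stands at a C2-C7 distance of 1.54 Å at the path's product end. The remaining picture shows a C2-C7 separation of 2.18 Å in the transition structure. The forecast of 2.33 Å for C2-C7 came out 0.15 Å too long. The potential was fitted to ωB97M-V with def2-TZVPD. The energy of the separated reactants was raised by four tenths of a kcal/mol, a correction fitted to DFT on similar steps.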